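Let us begin with the drawing on the board, `c1ccc(-[c:2]2o[cH:4][cH:8][cH:7]2)cc1.FC(F)C[CH:6]=[O:9]>>FC(F)C[C@@H:6]1[C@H:4]2O[C@:2](c3ccccc3)([CH:7]=[CH:8]2)[O:9]1`. On the left stands the furan `c1ccc(-[c:2]2[cH:7][cH:8][cH:4]o2)cc1`, with a phenyl group on C2 and a hydrogen on C4, the two ring carbons that flank the ring oxygen. Its partner is an aldehyde, here `[O:9]=[CH:6]CC(F)F`, with the carbonyl bond C6-O9. Two bonds form: C4-C6 and C2-O9. C6-O9 drops to a single bond, and in the product C8-C7 is the remaining double bond of the new bicycle.

Now the one change. The second member uses `[O:9]=[CH:6]CF`. The furan is identical in the two reactions, and so is the aldehyde carbon. What differs is on the carbon bonded to C6: in the difluoromethyl member that carbon bears a difluoromethyl group, and in the fluoro member it bears a fluorine. Neither group sits on a reacting atom. Each stands next to C6, an atom that gains a bond, and C6 is in turn bonded to O9.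

So we have some questions for the board. How high is the barrier in each member? With the change beside C6, how far has C4-C6 come at each transition state, and how far C2-O9 at the other end of the carbonyl? Where does the step end?

A word on the energies: the level is ωB97M-V/def2-TZVP//B3LYP-D3(BJ)/def2-SVP in the gas phase, the energies are given in electronic energy and a barrier is counted from the separated molecules, unless something else is named. Turning to the barrier, going from the fluoro member to the difluoromethyl member raises the barrier in electronic energy above the separated molecules at ωB97M-V/def2-TZVP//B3LYP-D3(BJ)/def2-SVP in the gas phase by 3.1 kcal/mol, from 19.6 kcal/mol to 22.7 kcal/mol.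

Now we look at each transition state in turn. In each, the reacting atoms form a ring of six atoms, and the shape is endo. For what comes next, by bond order is meant the Wiberg bond order in the IAO basis, by charge the IAO charge, at B3LYP-D3(BJ)/def2-SVP. We take C4-C6 as the bond at the atom beside the change, and set C2-O9 next to it. C4-C6 is further along than C2-O9 at the transition state of the fluoro member. For the same pair of bonds on the other aldehyde, at the transition state of the difluoromethyl member, C2-O9 is less advanced than C4-C6.

Where do these saddle points stand along the path? The transition state is central in both members.

What about the overall progress of the bonds, the charges on the four reacting atoms, and how evenly the bonds change? The two members are about the same in the mean share of their change in bond order that the two forming bonds have made, the charge on C4, the charge on C2, the charge on C6, the charge on O9 and the synchronicity, all at the transition state.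

And the end of the step? The reaction energy in electronic energy between the separate, relaxed molecules of the two sides at ωB97M-V/def2-TZVP//B3LYP-D3(BJ)/def2-SVP in the gas phase for the fluoro member, 0.7 kcal/mol, and that for the difluoromethyl member, 1.1 kcal/mol, are about the same.

One more comparison goes on the board, from the method that produced the geometries. The barrier in electronic energy above the separated molecules at B3LYP-D3(BJ)/def2-SVP in the gas phase for the difluoromethyl member, 21.1 kcal/mol, is higher than that for the fluoro member, 18.5 kcal/mol.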